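Start with the bonds: in `N#C[C:8]([CH:2]=[CH2:6])=[CH2:1].C[C:4](C1CC1)=[S:3]>>C[C@@:4]1(C2CC2)[CH2:1][C:8](C#N)=[CH:2][CH2:6][S:3]1`, C1-C4 and C6-S3 have to be made, and what has to be broken? As drawn, from left to right, this step is a hetero-Diels-Alder reaction of a diene with a thiocarbonyl compound. Take the diene. You have a chain of four carbons, C1, C8, C2 and C6, with double bonds at C1-C8 and C2-C6. C1 and C6 are its two methylene ends, and the inner carbon C8 carries the cyano group. What about the other molecule? It is a thioketone: C4 is doubly bonded to S3 and carries a methyl group and a cyclopropyl group. Now back to the question. You break no bond outright. C4-S3 drops to a single bond, C1-C8 drops to a single bond and C2-C6 drops to a single bond, while C8-C2 rises to a double bond. What is new in the product? It has a ring of six atoms that contains sulfur, closed through C1-C4 and C6-S3, and C4 now bears the methyl group, the cyclopropyl group, C1 and S3. Measured from the separated molecules, the two barriers share one level, B3LYP-D3(BJ)/def2-SVP in the gas phase, which also gave geometries and harmonic frequencies; in this class two molecules meet at the saddle point. Zero-point energy is what a molecule's vibrations keep at absolute zero; a barrier takes in its change from starting point to saddle point. This step's barrier goes from 7.5 kcal/mol in electronic energy to 9.0 kcal/mol with zero-point energy: by +1.5 kcal/mol. 148 steps counted for the class: a median correction of +1.4 kcal/mol, four in five between +0.9 kcal/mol and +1.8 kcal/mol; this step's correction lies inside that range. With 1.4 kcal/mol added, the electronic barrier met the barrier with zero-point energy within 0.5 kcal/mol in at least four of five counted steps; the same serves for a further step of the class. Tried on this step: 7.5 kcal/mol and 1.4 kcal/mol add up to 8.9 kcal/mol; the calculation gives 9.0 kcal/mol: 0.1 kcal/mol off, inside the margin.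

How often such an estimate holds was counted on some computed cases of the class; for further cases it may hold less often.

With the geometries unchanged, a better level, ωB97M-V/def2-TZVP, gives this step an electronic barrier of 14.6 kcal/mol.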